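`C[CH:6]([NH2:3])[CH:5](N)[CH:9]=O`

In step 1 N3-C9 forms and C5-C9 and C6-N3 break. What that means can be read off the starting molecule, `CC(N)C(N)C=O`, written with its labels as `C[CH:6]([NH2:3])[CH:5](N)[CH:9]=[O:2]`. It is an open chain of four carbons. C6 bears the methyl group and the amino nitrogen N3. Its neighbour C5 bears an amino group without a label and the aldehyde carbon C9, which is double-bonded to O2. In the reactant N3 is bonded to C6, and C9 to C5. In the products N3 is bonded to C9, and the carbon chain is cut between C5 and C9.

What is left behind is two molecules, `C/C=C/N` and `NC=O`, with labels `C/[CH:6]=[CH:5]/N` and `[O:2]=[CH:9][NH2:3]`. The amide holds C9, its oxygen O2 and N3: the aldehyde carbon of the reactant is the carbonyl carbon of formamide in the product. The alkene holds C6 and C5, with the methyl group on C6 and the unlabelled amino group on C5. In the drawing C5-C6 rises to a double bond, with the methyl and amino groups on opposite sides of it.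

At the saddle point the reacting atoms N3, C9, C5 and C6 form a ring of four atoms. How far has each edge of that ring changed there? Lengths and bond orders both speak to this, and on the meaning of the terms: the charges are IAO charges and the bond orders are of Wiberg's kind, in the IAO basis, at B3LYP-D3(BJ)/def2-SVP on the data set's geometries. The optimised structure has N3-C9 at 1.55 Å and C5-C9 at 1.80 Å and C6-N3 at 2.02 Å at the saddle point of step 1. Beside these lengths the calculation finds a bond order of 0.83 for N3-C9, a bond order of 0.59 for C5-C9 and a bond order of 0.42 for C6-N3. The fourth edge of the ring shows a bond order of 1.21 for C5-C6. Is the amino group on C5 a bystander in this step? The drawings show it unchanged on both sides. What part it plays at the saddle point is a question for which there are no numbers here.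

Our convention, and no finding, settles which of several like atoms carries a label into the next step; apart from that an atom keeps its label through the whole chain.

The two molecules just described are the reactant side of the second step. In step 2 C6-C9 and C5-O2 form. Read by the labels, each new bond joins one atom of the carbon-carbon double bond to one atom of the carbonyl group: the methyl-bearing carbon C6 to the amide carbon C9, and the amino-bearing carbon C5 to O2.

The product is `CC1[C@H](N)O[C@H]1N`, with labels `C[CH:6]1[C@H:9]([NH2:3])[O:2][C@H:5]1N`. It is one molecule, a four-membered ring with one oxygen among its members. Round the ring stand C6, C9, O2 and C5. C6 keeps its methyl group, C9 carries N3 as an amino group, and C5 carries the unlabelled amino group. The ring oxygen has an amino-bearing carbon on either side. In the drawing C5-C6 drops to a single bond, and C9-O2 drops to a single bond. Two stereocentres are marked, at C9 and at C5.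

At this saddle point too the reacting atoms form a ring of four atoms. Which of the two new bonds has come further there? In the optimised geometry one finds C6-C9 at 1.76 Å and C5-O2 at 2.23 Å at the saddle point of step 2. For the two new bonds the calculation gives a bond order of 0.65 for C6-C9 and a bond order of 0.23 for C5-O2. The other two edges of the ring show a bond order of 1.12 for C5-C6 and a bond order of 1.21 for C9-O2. Do these numbers tell in what order in time the two bonds form? They describe one single picture, and the question stays open.

From the first structure to the last, by the labels: N3-C9, C6-C9 and C5-O2 are there at the end and were not at the start; C5-C9 and C6-N3 were there at the start and are not at the end.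

How high do the two saddle points and the three sides of this road lie against one another?

All energies here are electronic energies, without zero-point or thermal corrections, at B3LYP-D3/TZVP in the gas phase; a barrier counts from the side before its step, each molecule optimised on its own. A trained classifier tied each saddle point to its reaction in the RGD1 data set, which reports no path followed from any of them at a DFT level; the energies, at B3LYP-D3/TZVP, are the set's own; bond orders and charges are ours, at B3LYP-D3(BJ)/def2-SVP on its geometries. This chain is our joining of separate entries of the data set: one entry's product side is the next entry's reactant side, and its energies in the two entries agree within 0.05 kcal/mol. Whether a molecule would take this road is not something that the numbers say. The profile in kcal/mol, heights counted from the starting molecule: step 1, a barrier of 54.6 to a saddle point at 54.6, products at -1.6; step 2, a barrier of 43.7 to a saddle point at 42.1, product at 7.0. For the final side, this chain ends 7.0 kcal/mol above the starting molecule. With the two barriers set side by side, the largest barrier, 54.6 kcal/mol, is step 1's, and no rise to a later saddle point is larger: judged by electronic energy, step 1 is the slowest step of this chain. Taking the second step's terms in turn, the products of step 1 lie 1.6 kcal/mol below the starting molecule; step 2's barrier is 43.7 kcal/mol; so its saddle point lies 42.1 kcal/mol above the starting molecule. Among all the points of the profile, the saddle point of step 1, 54.6 kcal/mol above the starting molecule, is the highest point of this chain.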